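In `COC(=O)[c:3]1[cH:7][cH:9][cH:1]o1` the reacting carbons are the two ring atoms next to the furan oxygen. C3 bears the methyl ester group, while C1 bears only a hydrogen. The partner `C[N:6]=[O:8]` offers its nitrogen-oxygen double bond, with a methyl group on N6. As drawn, C3-N6 forms and C1-O8 forms, and the furan oxygen ends up as a bridge in the bicyclic product `COC(=O)[C@@]12C=C[C@@H](ON1C)O2`. At the transition state the reacting atoms make a ring of six atoms, in the endo arrangement.

From the structures one would expect a reactive nitroso partner to keep the barrier down. The forecaster reasoned that the ester group on C3 should make the furan a poorer donor, which would push the barrier up somewhat. The forecaster also argued that the furan would have to give up its cyclic stabilisation and that the product would carry a weak nitrogen-oxygen single bond, so that the energy released should be limited.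

A convention is needed at this point: barriers are counted from the separated molecules; unless something else is named they are given in electronic energy, in the gas phase, at ωB97M-V/def2-TZVP//B3LYP-D3(BJ)/def2-SVP. For this saddle point the calculation finds a barrier in electronic energy above the separated molecules at ωB97M-V/def2-TZVP//B3LYP-D3(BJ)/def2-SVP in the gas phase that comes to 19.6 kcal/mol. On the height of the climb, the blind forecast of 16.0 kcal/mol for the barrier in electronic energy above the separated molecules at ωB97M-V/def2-TZVP//B3LYP-D3(BJ)/def2-SVP in the gas phase lies 3.6 kcal/mol under the calculated value. The two sides of the equation are linked by a -1.0 kcal/mol reaction energy in electronic energy between the separate, relaxed molecules of the two sides at ωB97M-V/def2-TZVP//B3LYP-D3(BJ)/def2-SVP in the gas phase. The blind forecast of -9.0 kcal/mol for the reaction energy in electronic energy between the separate, relaxed molecules of the two sides at ωB97M-V/def2-TZVP//B3LYP-D3(BJ)/def2-SVP in the gas phase lies 8.0 kcal/mol under the calculated value.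

The same saddle point can be quoted in other kinds of energy. As a start, going from electronic energy to electronic energy with zero-point energy at B3LYP-D3(BJ)/def2-SVP in the gas phase raises the barrier, counted from the separated molecules, by 2.0 kcal/mol. Next, going from electronic energy to enthalpy at B3LYP-D3(BJ)/def2-SVP in the gas phase moves the barrier, counted from the separated molecules, by 0.9 kcal/mol, which counts as about the same. The step to free energy is another matter: going from electronic energy to free energy (harmonic, 1 atm) at B3LYP-D3(BJ)/def2-SVP in the gas phase raises the barrier, counted from the separated molecules, by 15.3 kcal/mol. The treatment of low modes after Grimme lets the entropy of each vibration lie between that of a harmonic oscillator and that of a free rotor, closer to the rotor the softer the vibration, while zero-point energy and enthalpy stay harmonic. With it, going from electronic energy to free energy (low modes after Grimme, 1 atm) at B3LYP-D3(BJ)/def2-SVP in the gas phase raises the barrier, counted from the separated molecules, by 15.5 kcal/mol. Changing the standard state leads to a barrier in free energy (harmonic, 1 M) above the separated molecules at ωB97M-V/def2-TZVP//B3LYP-D3(BJ)/def2-SVP in the gas phase that comes to 33.0 kcal/mol.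

There remains the starting point of the count. The two molecules form a complex ahead of the saddle point, and from there the optimised structures yield a barrier in electronic energy above the complex of the two partners at ωB97M-V/def2-TZVP//B3LYP-D3(BJ)/def2-SVP in the gas phase that comes to 24.2 kcal/mol.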